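In `CO/[CH:9]=[CH:4]\C.C[C:7](=[O:8])[O:6][OH:2]>>CO[C@@H:9]1[C@H:4](C)[O:2]1.C[C:7]([OH:8])=[O:6]`, the bonds to be made are C4-O2, C9-O2 and H2-O8, and the bonds to be broken are O2-H2 and O2-O6. As drawn, from left to right, this step is an epoxidation of an alkene by a peracid (the Prilezhaev reaction). The alkene carries its double bond between C4 and C9. C9 bears a methoxy group and one hydrogen, so an ether oxygen stands directly on the double bond. C4 bears a methyl group and one hydrogen, and the methyl and methoxy groups are drawn cis across C4-C9. The peracid is a chain that starts at the acetyl carbon: C7 carries a methyl group, a double bond to O8 and a single bond to O6; O6 is bonded to O2, and O2 carries H2. O2 is the terminal oxygen of this chain, and it is the atom handed from the peracid to the alkene: its bonds to O6 and H2 break, and new bonds to C4 and C9 form. H2 passes to O8, the carbonyl oxygen of the same molecule. C4-C9 drops to a single bond. C7-O8 also drops to a single bond, and O6-C7 rises to a double bond, so the carbonyl group of the acetyl unit now lies on O6. The methoxy group and the two methyl groups keep all their bonds. New in the product is a three-membered ring of C4, C9 and O2, an epoxide in which C9 bears the methoxy group and a hydrogen, and C4 the methyl group and a hydrogen. Both ring carbons are drawn as stereocentres. The other product is acetic acid, with O6 as its carbonyl oxygen and O8 carrying the former H2. Electronic energies in the gas phase, barriers from the separated molecules; both levels on geometries from B3LYP-D3(BJ)/def2-SVP. This step's barrier reads 22.1 kcal/mol at M06-2X/def2-TZVP and 18.4 kcal/mol at ωB97M-V/def2-TZVP, a move by -3.7 kcal/mol. For that change the class's median is -3.9 kcal/mol over 149 steps computed alike; eight of ten lie between -4.4 kcal/mol and -3.1 kcal/mol; this step lies inside that span. The barrier at M06-2X/def2-TZVP with the class's median added came within 0.8 kcal/mol of the barrier at ωB97M-V/def2-TZVP in eight of ten or more of these steps: allow for as much on a next step of the class. Tried on this step: 18.2 kcal/mol expected, 18.4 kcal/mol found at ωB97M-V/def2-TZVP: off by 0.2 kcal/mol, inside the allowance.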